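Start with the groups on the ring, and follow them by the labels in `CO[C@@H:5]1[CH:4]=[C:6](CC#N)[C:9]1=O>>CO/[CH:5]=[CH:4]/[C:6](CC#N)=[C:9]=O`. You can see that C5 carries the methoxy group and one hydrogen. C9 is the carbonyl carbon, bonded to both C5 and C6. C6 carries the cyanomethyl group and shares the ring double bond with C4, which bears one hydrogen. Which bonds must change? C9-C5 breaks, C4-C5 rises to a double bond, C9-C6 rises to a double bond, and C6-C4 drops to a single bond.

The step drawn here, read from left to right, is an electrocyclic ring opening of a cyclobutenone to a vinylketene.

What would you expect from the structures alone? The forecaster reasoned that the methoxy group on C5 should push electron density into the breaking bond. It expected the cyanomethyl group on C6 to matter little. The forecaster reasoned that this push should trim the barrier of the bare ring. For the balance of the step, the gain from opening the small ring and the cost of making a ketene should nearly cancel. Conjugation of the enol ether in the product should pull that balance toward neutral. The forecaster concluded that the open form should lie above the ring.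

So how high is the barrier? The level is ωB97M-V/def2-TZVP//B3LYP-D3(BJ)/def2-SVP in the gas phase and the energies are given in electronic energy, unless something else is named; a barrier is counted from the reactant at its lowest located minimum. The calculation puts the opening at a 27.1 kcal/mol barrier in electronic energy above the reactant at its lowest located minimum at ωB97M-V/def2-TZVP//B3LYP-D3(BJ)/def2-SVP in the gas phase. The blind forecast of 25.0 kcal/mol for the barrier in electronic energy above the reactant at its lowest located minimum at ωB97M-V/def2-TZVP//B3LYP-D3(BJ)/def2-SVP in the gas phase was 2.1 kcal/mol too low.

Now keep the same geometries and change the method: the barrier in electronic energy above the reactant at its lowest located minimum in the gas phase, always with the saddle point and the minima on both sides as optimised at B3LYP-D3(BJ)/def2-SVP, comes to 22.7 kcal/mol at B3LYP-D3(BJ)/def2-SVP, 23.0 kcal/mol at B3LYP/6-31G(d), 26.7 kcal/mol at ωB97X-D/def2-TZVP and 27.1 kcal/mol at ωB97M-V/def2-TZVP. Take the two shifts in turn. Going from B3LYP-D3(BJ)/def2-SVP to B3LYP/6-31G(d)//B3LYP-D3(BJ)/def2-SVP, in electronic energy in the gas phase, moves the barrier, counted from the reactant at its lowest located minimum, by 0.2 kcal/mol, which counts as about the same. Going from B3LYP-D3(BJ)/def2-SVP to ωB97X-D/def2-TZVP//B3LYP-D3(BJ)/def2-SVP, in electronic energy in the gas phase, raises the barrier, counted from the reactant at its lowest located minimum, by 3.9 kcal/mol.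

Where does the step lead? The path ends at a -1.4 kcal/mol reaction energy in electronic energy between the minima at the two ends of the path at ωB97M-V/def2-TZVP//B3LYP-D3(BJ)/def2-SVP in the gas phase. The calculation also gives a -4.5 kcal/mol reaction energy in electronic energy between the minima at the two ends of the path at B3LYP-D3(BJ)/def2-SVP in the gas phase. It closes on a -1.4 kcal/mol reaction energy in electronic energy between the separate, relaxed molecules of the two sides at ωB97M-V/def2-TZVP//B3LYP-D3(BJ)/def2-SVP in the gas phase. The blind forecast of 2.0 kcal/mol for the reaction energy in electronic energy between the separate, relaxed molecules of the two sides at ωB97M-V/def2-TZVP//B3LYP-D3(BJ)/def2-SVP in the gas phase was 3.4 kcal/mol too high.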